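`FC(F)[C:6](=[CH2:5])[N-:3][N+:4]#[C:9]c1ccccc1>>FC(F)[C:6]1=[N:3][N:4]=[C:9](c2ccccc2)[CH2:5]1`

`N#Cc1cccc([C:6](=[CH2:5])[N-:3][N+:4]#[C:9]c2ccccc2)c1>>N#Cc1cccc([C:6]2=[N:3][N:4]=[C:9](c3ccccc3)[CH2:5]2)c1`

One class holds both reactions shown: taken from left to right as drawn, either one is a 1,5-electrocyclisation of an N-vinyl nitrile imine.

The single change between the two structures is the group on C6: a difluoromethyl group in the difluoromethyl member, a 3-cyanophenyl group in the 3-cyanophenyl member. On the left-hand side of each reaction stands an open chain. Its methylene end, C5, is double-bonded to C6; C6 is bonded to N3, which carries a formal negative charge; N3 is bonded to N4, which carries a formal positive charge; N4 is triple-bonded to C9, and C9 bears a phenyl group. On the right-hand side of each reaction stands a neutral five-membered ring with two adjacent nitrogen atoms. The ring runs C5, C6, N3, N4, C9 and back to C5, and both formal charges are gone. The same bonds change in both members. The new bond is C9-C5, which closes the ring. C6-C5 drops to a single bond, N3-C6 rises to a double bond, and C9-N4 drops to a double bond. On each side the changed group stands directly on C6, an atom whose bonds change: C6 is double-bonded to C5 on the left and to N3 on the right. In the difluoromethyl member the carbon bonded to C6 carries the two fluorine atoms. In the 3-cyanophenyl member a ring carbon is bonded to C6, and the cyano group stands meta to that carbon, further off from the changing bonds.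

Right-hand side less left-hand side, taken between the reactant and the product, each at its lowest located minimum: that is either member's reaction energy; a difference of 1.0 kcal/mol or less is too close to call; above that, the lower reaction energy is the more negative or less positive one; the same structures, optimised at B3LYP-D3(BJ)/def2-SVP, are used for both kinds of energy, and the harmonic frequencies come from that level; only the kind of energy changes; level and medium stay B3LYP-D3(BJ)/def2-SVP and the gas phase; each free energy is that of ideal gases at 1 atm and 298.15 K. For the reaction energy in electronic energy the calculation returns -38.7 kcal/mol for the difluoromethyl member and -41.3 kcal/mol for the 3-cyanophenyl member; the difference comes to 2.6 kcal/mol, and the lower value belongs to the 3-cyanophenyl member. Taken in free energy, the reaction energy is -35.1 kcal/mol in the difluoromethyl member's case and -37.4 kcal/mol in the 3-cyanophenyl member's: a difference of 2.3 kcal/mol, and the 3-cyanophenyl member lies lower. On paper, the 3-cyanophenyl member's reaction forwards and the difluoromethyl member's backwards add up to an exchange, whose energy is the 3-cyanophenyl member's reaction energy less the difluoromethyl member's. From electronic energy to free energy, +3.6 kcal/mol is the shift of the difluoromethyl member's reaction energy and +3.9 kcal/mol that of the 3-cyanophenyl member's; the difference reads -2.6 kcal/mol in electronic energy and -2.3 kcal/mol in free energy and so changes by 0.3 kcal/mol. From 59 reactions of this class 86 pairs were formed and counted: the median sizes are 3.6 kcal/mol for the shift of a reaction energy and 0.3 kcal/mol for the change of a difference; in eight pairs out of ten the change stays at 0.7 kcal/mol or less; 54 pairs can be ranked in electronic energy, and in free energy the ranking is unchanged in 49, reversed in none and lost, as too close, in 5; this pair was itself counted. On a further pair from this class, estimate the difference in free energy by the one in electronic energy; eight times out of ten the two lie within 0.7 kcal/mol; in 49 of the 54 ranked pairs the lower member stays the same; single reaction energies are shifted at least twice as much, 3.6 kcal/mol against 0.3 kcal/mol in the median; the accuracy of the harmonic treatment is not what these counts test. In this pair the difference changes by 0.3 kcal/mol, within the rule's 0.7 kcal/mol; the 3-cyanophenyl member stays the lower member, in electronic energy and in free energy.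

How often such an estimate holds was counted on some computed cases of the class; for further cases it may hold less often.

The electronic reaction energies are better taken from ωB97M-V/def2-TZVP, which on the same geometries gives -50.5 kcal/mol for the difluoromethyl member and -51.6 kcal/mol for the 3-cyanophenyl member. In free energy, by the same corrections as above, they become -46.9 kcal/mol for the difluoromethyl member and -47.7 kcal/mol for the 3-cyanophenyl member, so there the two reaction energies are too close to rank.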